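`C[c:9]1c(=O)o[cH:3][cH:8][cH:2]1.FC(F)(F)[C:4]#[CH:6]>>C[C@:9]12C(=O)O[C@H:3]([CH:8]=[CH:2]1)[C:4](C(F)(F)F)=[CH:6]2`

`O=c1o[cH:3][cH:8][cH:2][c:9]1C(F)(F)F.FC(F)(F)[C:4]#[CH:6]>>O=C1O[C@H:3]2[CH:8]=[CH:2][C@:9]1(C(F)(F)F)[CH:6]=[C:4]2C(F)(F)F`

The two reactions drawn here belong to one class: read from left to right, each is a Diels-Alder reaction of a 2-pyrone with an alkyne.

The single change between the two structures is the group on C9: a methyl group in the methyl member, a trifluoromethyl group in the trifluoromethyl member. Everything else in the two drawings is shared. Each pyrone is a six-membered ring of five carbons and one oxygen, with a carbonyl carbon between the ring oxygen and C9. The remaining ring atoms run from C9 through C2 and C8 to C3, and C3 is bonded to the ring oxygen. These four carbons form the diene. The partner in both members is one terminal alkyne: C6 bears a hydrogen, and C4 bears a trifluoromethyl group of its own, which is the same in both members. In each reaction two bonds form, C9-C6 and C3-C4, and no bond breaks as drawn. C9-C2 and C8-C3 drop to single bonds, C2-C8 rises to a double bond, and the triple bond C6-C4 becomes a double bond. The varied group stands directly on C9, an atom that gains a bond, and next to the carbonyl carbon. In each product, C9 and C3 are the bridgeheads of a bicyclic lactone, linked by three two-atom bridges: C2-C8, C6-C4, and the carbonyl carbon with the ring oxygen. C9 is a quaternary carbon that bears the varied group, and C3 keeps its hydrogen.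

Every barrier below is an electronic energy at B3LYP-D3(BJ)/def2-SVP; no structure is optimised anew in the solvent model: the geometries are the gas-phase ones; which barrier is the lower is said only for gaps over 1.0 kcal/mol; both members' barriers are counted from the separated molecules.

In the gas phase, the methyl member has a barrier of 14.4 kcal/mol and the trifluoromethyl member one of 14.3 kcal/mol; with 0.1 kcal/mol between the two, the barriers are too close to call.

In a conductor-like polarizable continuum model of acetonitrile the barrier is 15.1 kcal/mol for the methyl member and 16.4 kcal/mol for the trifluoromethyl member: the methyl member has the lower barrier, by 1.3 kcal/mol.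

The methyl member's barrier moves by +0.7 kcal/mol from the gas phase to the conductor-like model of acetonitrile, the trifluoromethyl member's by +2.1 kcal/mol; with its sign, as the trifluoromethyl member's barrier less the methyl member's, the gap reads -0.1 kcal/mol and then +1.3 kcal/mol: a move of 1.4 kcal/mol.

Among 533 counted pairs that 315 reactions of the class form, 1.2 kcal/mol is the median size of a barrier's move and 0.5 kcal/mol that of a gap's; eight of ten gaps move by 0.9 kcal/mol or less; of the 344 pairs whose gap is called in the gas phase, the order in the conductor-like model of acetonitrile is the same in 308, the reverse in none and too close to call in 36; this pair is among those counted.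

As for a further pair of this class, the gap in the gas phase carries over to the conductor-like model of acetonitrile as it is, within 0.9 kcal/mol in eight cases of ten; against a gap's 0.5 kcal/mol, a barrier's own median move is 1.2 kcal/mol: twice as much or more; how true the continuum model is lies outside these numbers.

Here the gap moves by 1.4 kcal/mol, which is beyond the allowance of 0.9 kcal/mol; the order of the two is too close to call in the gas phase and called in the conductor-like model of acetonitrile, with the methyl member the lower.

How often such an estimate holds was counted on some computed cases of the class; for further cases it may hold less often.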